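Groups at the reacting atoms, straight off the drawing: `COC(=O)[c:9]1c(=O)o[cH:4][cH:8][cH:6]1.C/[CH:3]=[CH:2]/Cl>>COC(=O)[C@:9]12C(=O)O[C@H:4]([CH:8]=[CH:6]1)[C@@H:3](C)[C@@H:2]2Cl`. Take the pyrone, `COC(=O)[c:9]1[cH:6][cH:8][cH:4]oc1=O`, a six-membered ring holding one oxygen and a lactone carbonyl. C9 is the substituted diene end: it carries the methyl ester, and its ring neighbour on one side is the lactone carbonyl carbon. C4 is the other diene end: it carries a hydrogen, and its ring neighbour on one side is the ring oxygen. Between those ends stand C6 and C8, each with a hydrogen and nothing else. C9 is joined to C6, C6 to C8, C8 to C4. The partner, `C/[CH:3]=[CH:2]/Cl`, is a two-carbon alkene with one substituent at each end, drawn trans. C2 carries the chlorine and a hydrogen. C3 carries the methyl group and a hydrogen. The step drawn here, read from left to right, is a Diels-Alder reaction of a 2-pyrone with an alkene.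

Now the bonds, read from the two sides of the arrow. Two new sigma bonds appear, and the pairing is fixed by the labels: C9-C2 forms, joining the ester-bearing carbon to the chlorine-bearing carbon, and C4-C3 forms, joining the carbon next to the ring oxygen to the methyl-bearing carbon. No bond breaks in the drawing. The rest is a shift of the double bonds: C2-C3 drops to a single bond, C9-C6 drops to a single bond, C8-C4 drops to a single bond, and C6-C8 rises to a double bond.

The product is `COC(=O)[C@@:9]12[CH:6]=[CH:8][C@@H:4](OC1=O)[C@@H:3](C)[C@@H:2]2Cl`, a bicycle with two bridgehead carbons and three bridges of two atoms each. C9 and C4 are the bridgeheads. One bridge is the lactone link, carbonyl carbon plus ring oxygen, intact as drawn. One is C6-C8, now the sole carbon-carbon double bond of the skeleton. One is C2-C3, with chlorine and methyl on neighbouring carbons. C9 ends up with no hydrogen: its four bonds go to the ester carbon, the lactone carbonyl carbon, C6 and C2. The drawing gives the product four stereocentres: C9, C4, C3 and C2.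

Energies are electronic, at B3LYP-D3(BJ)/def2-SVP in the gas phase, counted from the complex of the two partners; how far a bond has come means the share made of its change in Wiberg bond order between the path's two ends. This step's barrier is 25.6 kcal/mol and its reaction energy -16.2 kcal/mol. At the saddle point C9-C2 measures 2.32 Å (bond order 0.33) and C4-C3 measures 2.07 Å (bond order 0.46). At the saddle point the two forming bonds have come 41% of their way on the mean; its class, 181 steps computed alike, has a median of 40%, with eight of ten from 37% to 43%: this step lies inside that span. These steps split at their median reaction energy, -14.4 kcal/mol: the more downhill half has its saddle points at a median of 40%, the other half at 41%: within a point of each other: in this class the two halves do not part; this step is of the more downhill half. Its class beside two others computed alike, in the order of their median reaction energies; each gives that median and the median of how far the bonds have come at the saddle points: a transfer of two hydrogens from a dihydroarene to an alkene, drawn as one step, 33 steps: -39.0 kcal/mol, 40%; this step's class, 181 steps: -14.4 kcal/mol, 40%; an electrocyclic ring opening of a cyclobutenone to a vinylketene, 709 steps: -1.0 kcal/mol, 59%. A next step of this step's class has 3 points to allow for around the class's median: eight of ten or more of its steps keep within that. On the same geometries the more reliable ωB97M-V/def2-TZVP gives this step a reaction energy of -24.4 kcal/mol. At ωB97M-V/def2-TZVP the median reaction energy for this step's class would be about -21 kcal/mol in place of -14.4 kcal/mol.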